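Which bonds have to be made in `CC(=O)[N-:1][N+:5](C)=[CH2:6].CCO[C:9]#[CH:7]>>CCO[C:9]1=[CH:7][CH2:6][N:5](C)[N:1]1C(C)=O`? You need two new ones, C6-C7 and N1-C9, and each links one reactant to the other. Is any bond lost outright? None is, as drawn: C6-N5 drops to a single bond, and C7-C9, a triple bond in the alkyne, is a double bond in the product.

The step drawn here, read from left to right, is a 1,3-dipolar cycloaddition of an azomethine imine to an alkyne.

Now look at what you start from. The azomethine imine `[CH2:6]=[N+:5](C)[N-:1]C(C)=O` offers a chain of three atoms, N1, N5 and C6. N1 bears the negative formal charge and an acetyl group. N5 bears the positive formal charge and a methyl group, and C6 is a methylene end. What about the partner? In ethoxyacetylene, `[CH:7]#[C:9]OCC`, C9 carries the ethoxy group through its oxygen, and C7 carries one hydrogen.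

And what do you end with? The product `CCOC1=CCN(C)N1C(C)=O` is a neutral five-membered ring of two adjacent nitrogens and three carbons. Its one carbon-carbon double bond has the ethoxy group at one end, and the carbon at that end is also bonded to the nitrogen with the acetyl group.

By reaction energy is meant the difference between the separate, relaxed molecules of the two sides; one set of geometries, optimised at B3LYP-D3(BJ)/def2-SVP, serves both levels; the comparison is of electronic energies in the gas phase.

For this step the calculation gives a reaction energy of -66.1 kcal/mol at M06-2X/def2-TZVP and of -69.8 kcal/mol at ωB97M-V/def2-TZVP, a shift of -3.7 kcal/mol.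

For this class (137 counted steps), the same change of level shifts the reaction energy by -3.2 kcal/mol in the median, by -4.0 kcal/mol to -2.5 kcal/mol in eight of ten; among those counted, this step lies inside that span.

On a further step of the class, the class's rule gives its reaction energy at ωB97M-V/def2-TZVP as the one at M06-2X/def2-TZVP less 3.2 kcal/mol, with a margin of 0.8 kcal/mol, as far as that span reaches from the median; the margin tells how well the one level can stand in for the other in this class, not how accurate either is.

Worked on this step, -66.1 kcal/mol less 3.2 kcal/mol makes -69.3 kcal/mol; the calculation at ωB97M-V/def2-TZVP has -69.8 kcal/mol, a gap of 0.5 kcal/mol, inside the margin.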